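Which groups sit on the reacting atoms of `CC(=O)/[CH:3]=[N+:7](\C)[CH2-:1].CO/[CH:4]=[CH:2]/C>>CO[C@H:4]1[C@H:3](C(C)=O)[N:7](C)[CH2:1][C@@H:2]1C`? C3 carries an acetyl group, and its neighbour N7 carries a methyl group and a formal positive charge. C1 is a bare methylene end with a formal negative charge. On the alkene, C4 bears a methoxy group and C2 a methyl group. The step drawn here, read from left to right, is a 1,3-dipolar cycloaddition of an azomethine ylide to an alkene. Two bonds form, C3-C4 and C1-C2, and C4-C2 and C3-N7 each drop to a single bond. The product's ring has five atoms.

What can be said before any calculation? The forecaster reasoned that the acetyl group would lower the ylide's frontier orbitals, and that the methoxy group would raise the alkene's filled orbital. It judged the pairing well matched, and it expected that match to ease the barrier. The forecaster reasoned that joining C1 to C2 would be the less favourable polarity match (probably a mistake, since the acetyl group should make C1 the ylide's electrophilic end, which suits the nucleophilic C2), and it expected this supposed mismatch to take back some of that ease. The forecaster expected the two new sigma bonds to pay for the step, and it expected lost ylide delocalization and acetyl conjugation to offset part of that gain.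

Which barrier, though? A number means little until its kind of energy and its zero are named. What follows is electronic energy at ωB97M-V/def2-TZVP on geometries from B3LYP-D3(BJ)/def2-SVP in the gas phase, with each barrier counted from the separated molecules, wherever nothing else is named. The path computed for this step runs through the endo saddle point. Endo and exo go by the alkene's methyl group here, and not by its ether group. The calculation finds a barrier of 8.8 kcal/mol at ωB97M-V/def2-TZVP//B3LYP-D3(BJ)/def2-SVP in the gas phase, in electronic energy, above the separated molecules. The blind forecast of 13.0 kcal/mol for the barrier in electronic energy above the separated molecules at ωB97M-V/def2-TZVP//B3LYP-D3(BJ)/def2-SVP in the gas phase came out 4.2 kcal/mol too high.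

Does that number survive a change in the kind of energy? With zero-point energy, the saddle point stands at a barrier of 10.2 kcal/mol at ωB97M-V/def2-TZVP//B3LYP-D3(BJ)/def2-SVP in the gas phase, in electronic energy with zero-point energy, above the separated molecules. Enthalpy brings a barrier of 9.7 kcal/mol at ωB97M-V/def2-TZVP//B3LYP-D3(BJ)/def2-SVP in the gas phase, in enthalpy, above the separated molecules. Next comes a barrier of 23.1 kcal/mol at ωB97M-V/def2-TZVP//B3LYP-D3(BJ)/def2-SVP in the gas phase, in free energy (harmonic, 1 atm), above the separated molecules. And the soft vibrations? The treatment of low modes after Grimme gives each vibration an entropy between that of a harmonic oscillator and that of a free rotor, closer to the rotor the softer the vibration, while zero-point energy and enthalpy stay harmonic. It yields a barrier of 23.7 kcal/mol at ωB97M-V/def2-TZVP//B3LYP-D3(BJ)/def2-SVP in the gas phase, in free energy (low modes after Grimme, 1 atm), above the separated molecules. Does the standard state matter as well? The harmonic treatment offers a barrier of 21.2 kcal/mol at ωB97M-V/def2-TZVP//B3LYP-D3(BJ)/def2-SVP in the gas phase, in free energy (harmonic, 1 M), above the separated molecules. The treatment after Grimme offers a barrier of 21.8 kcal/mol at ωB97M-V/def2-TZVP//B3LYP-D3(BJ)/def2-SVP in the gas phase, in free energy (low modes after Grimme, 1 M), above the separated molecules.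

One question remains: from where is the count made? So far it began at the separated molecules. The two partners also form a complex, and the count from there gives a barrier of 14.4 kcal/mol at ωB97M-V/def2-TZVP//B3LYP-D3(BJ)/def2-SVP in the gas phase, in electronic energy, above the complex of the two partners. How far apart do the two zeros lie? Counted from the complex of the two partners the barrier in electronic energy at B3LYP-D3(BJ)/def2-SVP in the gas phase is 7.5 kcal/mol higher than counted from the separated molecules. Keep basis-set superposition in mind: with a double-zeta basis, partners that sit close use each other's basis functions, so the complex and the saddle point both come out a few kcal/mol too low relative to the separated molecules.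

Where does the step lead? The path ends with a -42.0 kcal/mol reaction energy at ωB97M-V/def2-TZVP//B3LYP-D3(BJ)/def2-SVP in the gas phase, in electronic energy, between the minima at the two ends of the path. The geometry method gives a -32.8 kcal/mol reaction energy at B3LYP-D3(BJ)/def2-SVP in the gas phase, in electronic energy, between the minima at the two ends of the path. The separated molecules give a -58.9 kcal/mol reaction energy at ωB97M-V/def2-TZVP//B3LYP-D3(BJ)/def2-SVP in the gas phase, in electronic energy, between the separate, relaxed molecules of the two sides. On the energy of the whole step, the blind forecast of -40.0 kcal/mol for the reaction energy in electronic energy between the separate, relaxed molecules of the two sides at ωB97M-V/def2-TZVP//B3LYP-D3(BJ)/def2-SVP in the gas phase came out 18.9 kcal/mol too high.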